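Groups at the reacting atoms, read straight off `[CH:3]#[N+:4][NH-:8].C/[CH:2]=[CH:7]/C=O>>C[C@H:2]1[CH:3]=[N:4][NH:8][C@@H:7]1C=O`: C2 bears a methyl group, C7 bears a formyl group, and C3 and N8 each bear one hydrogen. The step drawn here, read from left to right, is a 1,3-dipolar cycloaddition of a nitrile imine to an alkene. The left side holds two molecules. The nitrile imine `[CH:3]#[N+:4][NH-:8]` is an open chain of three heavy atoms, C3, N4 and N8, with a formal plus charge on N4 and a formal minus charge on N8. The alkene `C/[CH:2]=[CH:7]/C=O` is crotonaldehyde, drawn trans across C2-C7. The right side holds one neutral molecule, `C[C@H:2]1[CH:3]=[N:4][NH:8][C@@H:7]1C=O`, a five-membered ring running C2, C3, N4, N8, C7. Two bonds form: C3-C2 and N8-C7. C2-C7 drops to a single bond, and C3-N4, triple on the left, is double on the right. Both formal charges are gone from the product, and C2 and C7 are stereocentres there. One set of geometries, optimised at B3LYP-D3(BJ)/def2-SVP, serves both levels; the energies are electronic, in the gas phase; each reaction energy is taken between the separate, relaxed molecules of the two sides. For this step the calculation gives a reaction energy of -51.2 kcal/mol at B3LYP/def2-SVP and of -57.2 kcal/mol at B3LYP-D3(BJ)/def2-SVP; that is a shift of -6.0 kcal/mol. Within the class, over 323 counted steps, the median shift is -7.1 kcal/mol and eight of ten fall between -9.2 kcal/mol and -5.6 kcal/mol; this step is among those counted and lies inside that span. With a further step of this class in hand, take 7.1 kcal/mol off its reaction energy at B3LYP/def2-SVP to estimate the one at B3LYP-D3(BJ)/def2-SVP, give or take 2.1 kcal/mol (how far the span above reaches from its median); it is the shift's spread that the margin measures: how near either level comes to the true value is another matter. Worked on this step, -51.2 kcal/mol less 7.1 kcal/mol makes -58.3 kcal/mol, against -57.2 kcal/mol at B3LYP-D3(BJ)/def2-SVP; the difference, 1.1 kcal/mol, is inside the margin.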